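`[CH:1]#[CH:6].Clc1cccc(O[BH:7]Oc2cccc(Cl)c2)c1`

On the boron atom B7 of the borane stand one hydrogen, H7, and two chlorophenoxy groups, and on each of the alkyne carbons C1 and C6 stands one hydrogen: `[CH:1]#[CH:6].Clc1cccc(O[BH:7]Oc2cccc(Cl)c2)c1>>Clc1cccc(O[B:7](Oc2cccc(Cl)c2)[CH:1]=[CH2:6])c1`. The step drawn here, read from left to right, is a hydroboration of an alkyne by a free monomeric borane, boron and hydrogen adding to one side over four centres. One partner is ethyne, `[CH:1]#[CH:6]`: C1 and C6 are joined by a triple bond, and each carbon carries a single hydrogen and no other group. The two carbons are equivalent as drawn, with the labels alone telling them apart. The other partner is `Clc1cccc(O[BH:7]Oc2cccc(Cl)c2)c1`. Its boron atom B7 has three neighbours, H7 and two oxygen atoms, and neither molecule has a formal charge. Each oxygen links B7 to a six-membered benzene ring, and each ring carries one chlorine atom in the meta position to that oxygen. In the step, C1-B7 forms between the boron and one alkyne carbon. C6-H7 forms at the other alkyne carbon, and the hydrogen in it is the one that B7 carried. B7-H7 breaks. C1-C6, drawn triple in ethyne, is drawn double in the product, `[CH2:6]=[CH:1][B:7](Oc1cccc(Cl)c1)Oc1cccc(Cl)c1`. New in that product are the carbon-boron link and a methylene end: C1 now bears B7 and one hydrogen, C6 bears two hydrogens, and B7 bears C1 in the place of H7. The two barriers told here count from the separated molecules; in this class two molecules meet at the saddle point; all at B3LYP-D3(BJ)/def2-SVP in the gas phase, the geometries and harmonic frequencies too. The energy that vibrations keep at absolute zero, the zero-point energy, differs between starting point and saddle point: that difference is added to the electronic barrier. A correction of +0.8 kcal/mol leads from this step's barrier of 21.1 kcal/mol in electronic energy to 21.9 kcal/mol with zero-point energy. Among 76 steps of this class the correction runs from +0.1 kcal/mol to +2.2 kcal/mol in four cases of five, with +1.8 kcal/mol as its median; the step told here lies inside that range. To estimate a further step of this class, add 1.8 kcal/mol to its electronic barrier and expect to be within 1.7 kcal/mol, as for at least four in five counted steps. For this step the sum is 22.9 kcal/mol, the computed barrier 21.9 kcal/mol: a gap of 1.0 kcal/mol, inside the margin.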